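`Clc1c(C(=O)Nc2ccc(cc2[C@@H:3]([N:6]([C:1]([CH3:4])=[O:2])[CH2:5]C(=O)OC)c2ccccc2)Br)cccc1`

The groups on C1-N6 come first, in answer to your question of what moves here. C1 carries O2 and the methyl group C4. N6 carries C5, a methylene that leads to a methyl ester, and C3, a methine holding a phenyl ring and a bromine-bearing benzene ring, whose neighbouring ring carbon holds the amide nitrogen of a chlorobenzoyl group. Here is the whole molecule: `Clc1c(C(=O)Nc2ccc(cc2[C@@H:3]([N:6]([C:1]([CH3:4])=[O:2])[CH2:5]C(=O)OC)c2ccccc2)Br)cccc1`.

What happens here is a rotation about the bond from carbon to nitrogen of a tertiary amide. The drawing gives start and end alike, with every bond kept, and it leaves several questions open. Which group stands beside O2 at each end of the path? How far does N6 fold out of the plane of its bonds on the way, and what happens to C1-N6 and C1-O2 at the top? What does the climb cost, and do the ends differ in energy? Both energies and geometries were taken from OrbMol v2 (a neural network potential). Take the ends of the path first.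

In the form it leaves C5 stands on the side of O2, and in the form it reaches C3 does. The torsion angle O2-C1-N6-C5 moves from about 0° through 77° at the saddle point to about 175°. The torsion O2-C1-N6-C3 runs from about 180° in the form it leaves to -84° at the saddle point and to about 0° in the form it reaches. At the saddle point both groups on N6 lean toward O2, one on each face of the carbonyl plane.

Next come the distances around the carbonyl carbon. C1-N6 runs from 1.38 Å through 1.44 Å at the saddle to 1.38 Å. At the transition state C1-O2 reads 1.20 Å; it is 1.22 Å in the form it leaves and 1.22 Å in the form it reaches. C1-C4 is 1.51 Å in the form it leaves, 1.50 Å in the transition state and 1.51 Å in the form it reaches. At the transition state the angle sum at N6 comes to about 355°; it is 360° in the form it leaves and 360° in the form it reaches.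

OrbMol v2 was trained to match ωB97M-V in def2-TZVPD. With the shapes in hand, we can turn to the energies. The measure is gas-phase electronic energy, from the starting minimum. The turn demands a climb of 21.8 kcal/mol to the saddle point. The path was followed from one starting conformer. The end minus the start is 0.2 kcal/mol, too little to call one the lower. Just one of the two ways over the top was calculated.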